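A: Look at the drawing: `C1COC(/[CH:8]=[CH:5]/[O:9][CH2:3][C:1]#[CH:7])O1>>C1COC([C@H:8]([CH:7]=[C:1]=[CH2:3])[CH:5]=[O:9])O1`

A: The forecaster reasoned from the start that the two bond events would share one cyclic transition state.

B: Before we follow that, what can anyone read off the left side?

A: C8 carries a five-membered ring with two oxygens and is double-bonded to C5. C5 holds O9, and O9 holds the methylene carbon C3. C3 is joined to C1, and C1 is triple-bonded to the terminal carbon C7.

B: And the right side?

A: C8 now holds C7, and C5 is the aldehyde carbon, double-bonded to O9. C7, C1 and C3 form the allene chain, with C3 as its methylene end. So C8-C7 forms and O9-C3 breaks. Counting C8, C5, O9, C3, C1 and C7, the reacting atoms make a ring of six.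

A: As drawn, from left to right, this step is a propargyl Claisen-type [3,3]-sigmatropic rearrangement to an allene.

B: What did the forecaster make of the height of the climb?

A: The forecaster reasoned that the alkyne would resist bending C7 toward C8, and that this would add height to the barrier.

B: And the two changing bonds at the saddle point?

A: The forecaster pictured O9-C3 and C8-C7 as stretched partial bonds. The forecaster guessed a definite distance for each.

B: Did the carbonyl enter that reasoning?

A: The forecaster thought the strong carbonyl forming at C5-O9 would make the step clearly downhill, and that this would pull the transition state toward the reactant side. The forecaster judged the placement central all the same, since both partial bonds should be substantially developed.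

B: Then let us open the calculation. What frame do the energies stand in?

A: The level is ωB97M-V/def2-TZVP//B3LYP-D3(BJ)/def2-SVP in the gas phase and the energies are given in electronic energy, unless something else is named; a barrier is counted from the minimum at the reactant end of the path.

B: How high is the climb?

A: The calculation gives a barrier in electronic energy above the minimum at the reactant end of the path at ωB97M-V/def2-TZVP//B3LYP-D3(BJ)/def2-SVP in the gas phase that comes to 30.0 kcal/mol. The blind forecast of 31.0 kcal/mol for the barrier in electronic energy above the minimum at the reactant end of the path at ωB97M-V/def2-TZVP//B3LYP-D3(BJ)/def2-SVP in the gas phase came out 1.0 kcal/mol too high, which counts as a hit.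

B: And the balance between the two ends?

A: The computed step has a reaction energy of -22.4 kcal/mol in electronic energy between the minima at the two ends of the path at ωB97M-V/def2-TZVP//B3LYP-D3(BJ)/def2-SVP in the gas phase.

B: Now the geometry. Take the bond that forms.

A: C8-C7 comes with a C8-C7 distance of 1.52 Å at the product end of the path and a C8-C7 distance of 2.19 Å at the transition state. The forecast of 2.30 Å for C8-C7 came out 0.11 Å too long, which counts as a hit.

B: The bond that breaks?

A: Along the path, the ether linkage has an O9-C3 distance of 1.42 Å at the reactant end of the path and an O9-C3 distance of 1.81 Å at the transition state. The forecast of 1.95 Å for O9-C3 came out 0.14 Å too long, which counts as a hit.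

B: Lengths alone give only part of the view. What about the electrons in these bonds?

A: By bond order is meant the Wiberg bond order in the IAO basis, by charge the IAO charge, at B3LYP-D3(BJ)/def2-SVP. The saddle point has a bond order of 0.33 for C8-C7 at the transition state and a bond order of 0.51 for O9-C3.

B: And around the rest of the ring?

A: Toward the carbonyl and the allene, the optimised structure has a bond order of 1.37 for C5-O9 and a bond order of 1.37 for C3-C1. On the old pi bonds, it has a bond order of 1.47 for C8-C5 and a bond order of 2.44 for C1-C7.

B: Does charge shift on the atoms of the breaking bond?

A: For the ether oxygen the calculation shows O9 with a charge of -0.32 e at the reactant end of the path and O9 with a charge of -0.39 e at the transition state. The methylene carbon appears as C3 with a charge of -0.05 e at the reactant end of the path and C3 with a charge of -0.12 e at the transition state.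

B: And on the atoms of the forming bond?

A: There the computed path has C8 with a charge of -0.20 e at the reactant end of the path and C8 with a charge of -0.18 e at the transition state. Its partner appears as C7 with a charge of -0.20 e at the reactant end of the path and C7 with a charge of -0.16 e at the transition state.

B: How far have the two main bonds travelled at the saddle point?

A: C8-C7 has covered 34% of the way to its product bond order. O9-C3 has covered 46% of the way to its product bond order. On average the two forming and breaking bonds stand at 40% of their change in bond order. The same structure has a synchronicity of 0.85 at the transition state.

B: So where does the transition state stand on the path?

A: The blind forecast that the transition state would be central does not hold: this is an early transition state.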